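Which bonds change in this step, and what can be said of its barrier?

Let us begin with the groups on the reacting atoms in `C/[N+:3]([CH2-:6])=[CH:4]/[C:8](C)=O.CO[C:7](C)=[CH2:5]>>CO[C@:7]1(C)[C@@H:4]([C:8](C)=O)[N:3](C)[CH2:6][CH2:5]1`.

As drawn, from left to right, this step is a 1,3-dipolar cycloaddition of an azomethine ylide to an alkene.

In the ylide, N3 carries a methyl group and the positive formal charge, and it is double-bonded to C4. C6 is a methylene end on N3 and carries the negative formal charge. C4 bears one hydrogen and an acetyl group, whose carbonyl carbon is C8. In the alkene, C7 bears a methoxy group and a methyl group, and C5 is a methylene end.

Two bonds form. C4-C7 forms between the acetyl-bearing carbon of the ylide and the methoxy-bearing carbon of the alkene, and C6-C5 forms between the two methylene ends. C7-C5 and N3-C4 each drop to a single bond. In the product, N3 and C6 have no formal charge, and C4 and C7 are stereocentres with the configurations as drawn. The product has a five-membered ring with one nitrogen atom.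

The zero of every barrier is the separated molecules; barriers are told in electronic energy, at B3LYP-D3(BJ)/def2-SVP; the geometries are those optimised in the gas phase, and a solvent model enters by single-point energies on them. For this step the calculation gives a barrier of 2.8 kcal/mol in the gas phase and of 5.1 kcal/mol in a conductor-like polarizable continuum model of acetonitrile; that makes a shift of +2.3 kcal/mol. Across the 168 steps counted in this class, a median shift of +2.4 kcal/mol is found, and a span of +1.6 kcal/mol to +3.5 kcal/mol for eight of ten; this step, itself counted, lies within that span. If a further step of this class is in question, add 2.4 kcal/mol to its barrier in the gas phase to estimate the one in the conductor-like model of acetonitrile, in most cases within 1.1 kcal/mol, the span's greatest distance from the median; what the margin covers is the shift's spread among the counted steps, not a model's error. Taking this step as the case, 2.8 kcal/mol plus 2.4 kcal/mol is 5.2 kcal/mol, and the calculation in the conductor-like model of acetonitrile has 5.1 kcal/mol; the gap, 0.1 kcal/mol, lies inside the margin; had nothing been added, 2.3 kcal/mol would lie between the two.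

How often such an estimate holds was counted on some computed cases of the class; for further cases it may hold less often.

With the geometries unchanged, a better level, ωB97M-V/def2-TZVP, gives this step a gas-phase barrier of 10.0 kcal/mol.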